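`C=[C:7]=[N:3]/[C:2](O)=[CH:6]/C`

Let us put the bonds on the board. C6-C7 forms, and that is the only new bond in this step. C2-C6 drops to a single bond, C2-N3 rises to a double bond, and N3-C7 drops to a single bond. We start from `C=[C:7]=[N:3]/[C:2](O)=[CH:6]/C`, an open chain in which C7 carries a terminal methylene group on one side and N3 on the other, C2 carries the hydroxyl group, and C6 carries a methyl group. We end at `C=[C:7]1[N:3]=[C:2](O)[CH:6]1C`, where C7 is joined to C6, so a ring closes; the methylene group stays outside it, on C7. At the saddle point the reacting atoms C2, N3, C7 and C6 form a ring of four atoms.

The saddle point and the minima on both sides of it were optimised at B3LYP-D3(BJ)/def2-SVP in the gas phase. Every other level we bring in is a single point on those structures. What do we want to know? How high is the climb from the open chain to this saddle point? And how much does that height move when we keep the structures and change the level?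

We need a convention here: energies are given in electronic energy at B3LYP-D3(BJ)/def2-SVP in the gas phase, unless something else is named, and a barrier is counted from the minimum at the reactant end of the path.

Now we go along the names of the levels. For the ring closure the geometry's own level gives a barrier in electronic energy above the minimum at the reactant end of the path at B3LYP-D3(BJ)/def2-SVP in the gas phase that comes to 31.6 kcal/mol. Next, with the dispersion term left off, we get a barrier in electronic energy above the minimum at the reactant end of the path at B3LYP/def2-SVP//B3LYP-D3(BJ)/def2-SVP in the gas phase that comes to 32.1 kcal/mol. Moving on to the next level, we find a barrier in electronic energy above the minimum at the reactant end of the path at M06-2X/def2-TZVP//B3LYP-D3(BJ)/def2-SVP in the gas phase that comes to 31.8 kcal/mol. The fourth entry on the board is a barrier in electronic energy above the minimum at the reactant end of the path at ωB97M-V/def2-TZVP//B3LYP-D3(BJ)/def2-SVP in the gas phase that comes to 29.8 kcal/mol.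

The reaction energies get their own corner of the board. Where does the closed ring lie against the open chain? The geometry's own level returns a -6.2 kcal/mol reaction energy in electronic energy between the minima at the two ends of the path at B3LYP-D3(BJ)/def2-SVP in the gas phase. Then comes a -5.9 kcal/mol reaction energy in electronic energy between the minima at the two ends of the path at B3LYP/def2-SVP//B3LYP-D3(BJ)/def2-SVP in the gas phase. After it we write a -8.3 kcal/mol reaction energy in electronic energy between the minima at the two ends of the path at M06-2X/def2-TZVP//B3LYP-D3(BJ)/def2-SVP in the gas phase. The calculation ends this column with a -11.1 kcal/mol reaction energy in electronic energy between the minima at the two ends of the path at ωB97M-V/def2-TZVP//B3LYP-D3(BJ)/def2-SVP in the gas phase.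

That leaves the shifts of the barrier, in the same order. Set against B3LYP-D3(BJ)/def2-SVP, B3LYP/def2-SVP//B3LYP-D3(BJ)/def2-SVP moves the barrier, counted from the minimum at the reactant end of the path, by 0.5 kcal/mol, which counts as about the same, both in electronic energy in the gas phase. Set against B3LYP-D3(BJ)/def2-SVP, M06-2X/def2-TZVP//B3LYP-D3(BJ)/def2-SVP moves the barrier, counted from the minimum at the reactant end of the path, by 0.2 kcal/mol, which counts as about the same, both in electronic energy in the gas phase. Set against B3LYP-D3(BJ)/def2-SVP, ωB97M-V/def2-TZVP//B3LYP-D3(BJ)/def2-SVP lowers the barrier, counted from the minimum at the reactant end of the path, by 1.8 kcal/mol, both in electronic energy in the gas phase.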